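What the forecaster could see in this case was the drawn reaction and the list of bonds that change; what it could not see was any number of the calculation. The reaction as drawn is `FC(F)(F)[C:2]1=[C:8](c2ccccc2)[C@@H:7]2CC[C@H:4]1[C:6]2=[O:1]>>[O+:1]#[C-:6].FC(F)(F)[C:2]1=[CH:4]CC[CH:7]=[C:8]1c1ccccc1`. The step drawn here, read from left to right, is a cheletropic loss of carbon monoxide from a cyclic ketone to a diene.

In the reactant C6 carries O1 and spans C4 and C7 as a one-atom bridge, while two methylene groups link the same two carbons on the other side. C2 and C8 are joined by the drawn double bond, with the trifluoromethyl group on C2 and the phenyl ring on C8. C2 is bonded to C4, and C8 is bonded to C7. On the way to the products C7-C6 and C4-C6 break, and C6 leaves with O1 as carbon monoxide. C2-C4 and C7-C8 rise to double bonds, C6-O1 rises to a triple bond, and C8-C2 drops to a single bond. The organic product keeps a six-membered ring.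

From these structures the forecaster reasoned that both ring bonds to C6 would break in one concerted but asynchronous event. It reasoned that the departure of a very stable diatomic would drive the step. It thought the C2-C8 double bond across from the bridge would make the concerted path allowed. Conjugation of the phenyl ring in the new diene should ease the barrier slightly. The forecaster judged the step an easy one on these grounds.

The forecaster reasoned that the substituents would bias which bond stretches further. If C4-C6 stretched ahead, the developing allylic fragment would spread over C4, C2 and C8 and would put its end on C8, where the phenyl ring could delocalize it. If C7-C6 stretched ahead, the phenyl ring would land on the central allylic position, which should help much less. C4-C6 should therefore be the longer and more broken bond, with C7-C6 lagging.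

The forecaster argued that the departing fragment would already be close to a finished carbonyl, so the transition state should not be late. It pictured stretched bonds in a ring that had yet to flatten, and it expected a central transition state.

For the energies, the level is ωB97M-V/def2-TZVP//B3LYP-D3(BJ)/def2-SVP in the gas phase and the energies are given in electronic energy, unless something else is named; a barrier is counted from the reactant at its lowest located minimum. The balance between the two sides of the step is an 8.6 kcal/mol reaction energy in electronic energy between the separate, relaxed molecules of the two sides at ωB97M-V/def2-TZVP//B3LYP-D3(BJ)/def2-SVP in the gas phase. For the height of the step, the calculation gives a 38.3 kcal/mol barrier in electronic energy above the reactant at its lowest located minimum at ωB97M-V/def2-TZVP//B3LYP-D3(BJ)/def2-SVP in the gas phase. The blind forecast of 27.0 kcal/mol for the barrier in electronic energy above the reactant at its lowest located minimum at ωB97M-V/def2-TZVP//B3LYP-D3(BJ)/def2-SVP in the gas phase came out 11.3 kcal/mol too low.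

The saddle point on this path has a single imaginary frequency of 479i cm-1, and the path has a single stage. Geometry comes next, bond by bond. One bridge bond appears in the optimised structures as C7-C6 measuring 1.54 Å at the reactant end of the path and C7-C6 measuring 2.08 Å at the transition state. The forecast of 1.98 Å for C7-C6 came out 0.10 Å too short, which counts as a hit. The other bridge bond shows C4-C6 measuring 1.55 Å at the reactant end of the path and C4-C6 measuring 2.12 Å at the transition state. The forecast of 2.20 Å for C4-C6 came out 0.08 Å too long, which counts as a hit. C7-C6 at the transition state, 2.08 Å, is shorter than C4-C6, 2.12 Å.

Charges are IAO charges and bond orders are Wiberg bond orders in the IAO basis, at B3LYP-D3(BJ)/def2-SVP. The bond order of C7-C6 at the transition state, 0.40, and that of C4-C6, 0.38, are about the same. The ring bonds show a bond order of 1.35 for C7-C8 at the transition state, a bond order of 1.37 for C2-C4 and a bond order of 1.33 for C8-C2. The departing carbonyl shows a bond order of 2.24 for C6-O1. The carbonyl carbon carries a charge of 0.40 e on C6 at the reactant end of the path and a charge of 0.20 e on C6 at the transition state. C7-C6 has made 56% of its change in bond order, and C4-C6 has made 58% of its change in bond order. On average the two breaking bonds stand at 57% of their change in bond order. At the transition state, C4-C6 and C7-C6 are about equally far along, and along the path C4-C6 and C7-C6 change together. The blind forecast that the transition state would be central holds: the transition state is central.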